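`FC(F)[C:6]#[N+:4][S-:7].COC(=O)[C:1]#[C:3]C(F)(F)F`

Two new bonds have to be made: C6-C1 and S7-C3 form, and they tie the two ends of one molecule to the two ends of a triple bond in the other. No bond breaks outright. The two triple bonds as drawn, C6-N4 and C1-C3, end up as bonds of a ring. The whole change reads `FC(F)[C:6]#[N+:4][S-:7].COC(=O)[C:1]#[C:3]C(F)(F)F>>COC(=O)[c:1]1[c:6](C(F)F)[n:4][s:7][c:3]1C(F)(F)F`.

The three-atom piece of the reaction is `FC(F)[C:6]#[N+:4][S-:7]`, a nitrile sulfide. Its chain runs from carbon through nitrogen to sulfur: C6 stands at one end, N4 in the middle with a formal positive charge, and S7 at the other end with a formal negative charge. C6 carries a difluoromethyl group, the one substituent on this molecule.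

The other molecule is `COC(=O)[C:1]#[C:3]C(F)(F)F`, an internal alkyne. C1 carries a methyl ester group, joined through its carbonyl carbon, and C3 carries a trifluoromethyl group. Neither alkyne carbon bears a hydrogen.

The product is `COC(=O)[c:1]1[c:6](C(F)F)[n:4][s:7][c:3]1C(F)(F)F`, an isothiazole. This is a neutral five-membered ring of three carbons, one nitrogen and one sulfur, and the formal charges of the starting chain are gone. Going round the ring, the atoms run S7, N4, C6, C1, C3. Every group stays on the carbon that brought it. The difluoromethyl group sits on C6, next to N4. The ester group sits on C1, between C6 and C3. The trifluoromethyl group sits on C3, next to S7. All the atoms of both molecules end up in this one product, and nothing is lost along the way.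

This reaction's class has a card, which rests on 39 reactions of our own computing; each is, as drawn, a 1,3-dipolar cycloaddition of a nitrile sulfide to an alkyne, and has a path that joins its two ends; all of them pair a nitrile sulfide with an internal alkyne, and vary in the group on the nitrile sulfide's carbon and in the group on the beta carbon of the alkynoate. At ωB97M-V/def2-TZVP//B3LYP-D3(BJ)/def2-SVP in the gas phase, all energies are electronic; a barrier counts from the separated molecules. The card's barriers have a median of 5.6 kcal/mol; eight of ten lie between 2.6 kcal/mol and 9.3 kcal/mol. How far such an estimate carries, the members show: left out in turn and given the median of the others, they are missed by 2.5 kcal/mol on the mean; for 44% of them the estimate lies within two kcal/mol. Made without this reaction, the estimate is 5.9 kcal/mol. Its calculated barrier is 1.1 kcal/mol. Among the card's barriers this one lies under the lower end of the span that holds eight of ten. The estimate missed by 4.8 kcal/mol, too high; that is larger than the card's mean error of 2.5 kcal/mol. At the saddle point, C6-C1: between 2.30 Å and 2.51 Å in eight of ten of the card's reactions, 2.41 Å by the card's estimate, 2.42 Å in the calculation; S7-C3: between 2.61 Å and 2.88 Å in eight of ten of the card's reactions, 2.71 Å by the card's estimate, 2.64 Å in the calculation. Judged by how far the bond changes have come, the transition state is early.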